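`[Ru:4]<-1([Cl:2])(=[CH:5]c2ccc(cc2)F)(<-[C]2N(CCN2c2c(C)cc(C)cc2C)c2c(C)cc(C)cc2C)(<-[CH:3](=[CH2:1]1)[C@@H]1O[C@@H]1/C=C/C#CC#CC#CC)[Cl:6]`

Both sides of the step keep the epoxide on C3, with its alkene and alkyne chain ending in a methyl group, and both keep the fluorophenyl ring on C5, with fluorine para to the ring carbon bonded to C5. Here is the step: `[Ru:4]<-1([Cl:2])(=[CH:5]c2ccc(cc2)F)(<-[C]2N(CCN2c2c(C)cc(C)cc2C)c2c(C)cc(C)cc2C)(<-[CH:3](=[CH2:1]1)[C@@H]1O[C@@H]1/C=C/C#CC#CC#CC)[Cl:6]>>[Ru:4]1([Cl:6])([Cl:2])(<-[C]2N(c3c(C)cc(C)cc3C)CCN2c2c(C)cc(C)cc2C)[C@@H:3]([C@H]2[C@@H](/C=C/C#CC#CC#CC)O2)[CH2:1][C@@H:5]1c1ccc(cc1)F`

An arrow marks a ligand atom that lends electrons to the metal, and neighbouring carbons with arrows are held side-on as one unit. At the start Ru4 bears a dimesityl imidazolidinylidene carbene and two chloride ligands. Ru4 also holds C5 by a double bond, and it holds the alkene C3-C1, where C1 is the terminal carbon and C3 is the one bearing the epoxide. The step is a cycloaddition of a bound alkene to a ruthenium-carbon double bond. In the drawing C5-C1 forms; the side-on hold of the alkene gives way to a bond from C3 to Ru4. The end drawing has a ring running through Ru4, C3, C1 and C5, and all of its carbons are saturated. The epoxide ring is intact there, and the carbene and the chlorides sit on Ru4 as before.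

A word on the numbers in these notes before going on. The source of the structures and energies is a neural network potential named OrbMol v2; OrbMol v2 approximates ωB97M-V/def2-TZVPD, and a small network taught at that level on similar steps corrected both geometries and energies. All three points were computed with paired spins, as a singlet.

The drawing leaves plenty open. How far along is the new bond at the transition state, and how much have the two old double bonds given up by then? C5-C1 is 2.06 Å in the transition structure and 1.57 Å in the product form. C3-C1 comes to 1.42 Å at the saddle point, against 1.36 Å in the reactant form and 1.60 Å in the product form. At the saddle point Ru4-C5 reads 1.86 Å; it is 1.84 Å in the reactant form and 1.98 Å in the product form. And how firmly does the metal hold C3 and C1 as the ring forms? Ru4-C3 is 2.10 Å at the saddle and 1.94 Å in the product form. Ru4-C1 passes from 2.25 Å in the transition state to 2.20 Å in the product form. At the end C1 is within reach of Ru4, a contact that is not drawn. What happens to the angles around the metal along the way? At the saddle point the angle C5-Ru4-C3 comes to 97°; it is 110° in the reactant form and 89° in the product form. At the saddle point the angle Cl6-Ru4-Cl2 comes to 172°; it is 170° in the reactant form and 178° in the product form.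

Now for the energies. How tall is this step, and which way does it run? Gas-phase electronic energy is meant, counted from the starting minimum. The step has to clear a barrier of 2.1 kcal/mol. The barrier is that of one initial conformer. The second minimum sits 2.7 kcal/mol below the first. The electronic energies hold no zero-point energy. In one direction, forward or back, the barrier lies near the error of the method. The remaining steps of the cycle were not calculated.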